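Question: for the step `C[C:8](C)=[N+:5]=[N-:6].CC(C)(C)C[C:4]#[CH:7]>>CC(C)(C)C[C:4]1=[CH:7][C:8](C)(C)[N:5]=[N:6]1`, how high is the barrier, how long are the two forming bonds at the transition state, and where on the path does that transition state lie?

On seeing the structures, the forecaster reasoned that the two methyl groups on C8 would make that carbon more electron rich and more nucleophilic. It expected C8-C7 to engage early and strongly.

As drawn, from left to right, this step is a 1,3-dipolar cycloaddition of a diazo compound to an alkyne. Partner A is `C[C:8](C)=[N+:5]=[N-:6]`, which bears N5, N6 and C8, and partner B is `[CH:7]#[C:4]CC(C)(C)C`, which bears C4 and C7. In partner A, C8 carries two methyl groups and is joined to N5, which is joined to the terminal N6. In partner B, C7 is the terminal alkyne carbon with its hydrogen, and C4 carries the neopentyl group. Two bonds form, C8-C7 and N6-C4, and a ring of five atoms closes: C8, N5, N6, C4 and C7. C8-N5 drops to a single bond, and C7 and C4 end up joined by a double bond in the product.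

The forecaster reasoned that the neopentyl group on C4 would stand next to the path of N6. It expected N6-C4 to be the longer of the two forming bonds at the transition state. The forecaster reasoned that the lack of an acceptor group on partner B would keep the barrier up, and that the reactivity of partner A would work the other way. It thought that the forming bonds would still be long at the transition state, and that the pi systems of the two partners should be only slightly disturbed. It concluded that the transition state would lie early on the path.

For the energies, unless something else is named, an energy here is a free energy (harmonic, 1 M) at ωB97M-V/def2-TZVP on geometries from B3LYP-D3(BJ)/def2-SVP in the gas phase and a barrier is counted from the complex of the two partners. The calculation gives a 20.0 kcal/mol barrier at ωB97M-V/def2-TZVP//B3LYP-D3(BJ)/def2-SVP in the gas phase, in free energy (harmonic, 1 M), above the complex of the two partners. The blind forecast of 22.0 kcal/mol for the barrier in free energy (harmonic, 1 M) above the complex of the two partners at ωB97M-V/def2-TZVP//B3LYP-D3(BJ)/def2-SVP in the gas phase was 2.0 kcal/mol too high, which counts as a hit. Across the whole step the computed balance is a -44.7 kcal/mol reaction energy at ωB97M-V/def2-TZVP//B3LYP-D3(BJ)/def2-SVP in the gas phase, in free energy (harmonic, 1 M), between the minima at the two ends of the path.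

The optimised saddle point has a C8-C7 distance of 2.23 Å at the transition state; the forecast of 2.22 Å for C8-C7 was 0.01 Å too short, which counts as a hit. Across the new ring it has an N6-C4 distance of 2.39 Å; the forecast of 2.52 Å for N6-C4 was 0.13 Å too long, which counts as a hit. In the product, the same two bonds stand at a C8-C7 distance of 1.50 Å at the product end of the path and an N6-C4 distance of 1.45 Å.

Next comes the electronic side of the step, where charges are IAO charges and bond orders are Wiberg bond orders in the IAO basis, at B3LYP-D3(BJ)/def2-SVP. The separate molecules have the HOMO of partner A at -5.4 eV at B3LYP-D3(BJ)/def2-SVP and the LUMO of partner A at -1.0 eV at B3LYP-D3(BJ)/def2-SVP, against the HOMO of partner B at -7.3 eV at B3LYP-D3(BJ)/def2-SVP and the LUMO of partner B at 0.9 eV at B3LYP-D3(BJ)/def2-SVP in the alkyne. Between the two molecules, the gap from the HOMO of partner A to the LUMO of partner B at B3LYP-D3(BJ)/def2-SVP, 6.3 eV, and the gap from the HOMO of partner B to the LUMO of partner A at B3LYP-D3(BJ)/def2-SVP, 6.2 eV, are about the same. At the saddle point, partner A has given up 0.11 e of charge at the transition state, and partner B has taken up 0.11 e of charge at the transition state.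

The new bonds there show a C8-C7 bond order of 0.29 at the transition state and an N6-C4 bond order of 0.22. The other bonds of the ring show a C8-N5 bond order of 1.28, a C7-C4 bond order of 2.57 and an N5-N6 bond order of 2.28. C8-C7 stands at 29% of its change in bond order, and N6-C4 stands at 21% of its change in bond order. The two forming bonds have made 25% of their change in bond order on average. On where the saddle point lies, the blind forecast that the transition state would be early holds: the transition state is early.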